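`Fc1cc(F)cc([C:2]#[N+:9][S-:6])c1.C[C:8]#[C:1]Br>>C[c:8]1[s:6][n:9][c:2](-c2cc(F)cc(F)c2)[c:1]1Br`

`Fc1ccccc1[C:2]#[N+:9][S-:6].C[C:8]#[C:1]Br>>C[c:8]1[s:6][n:9][c:2](-c2ccccc2F)[c:1]1Br`

The pair shown is made of two reactions of a single class: each time, from left to right as drawn, a 1,3-dipolar cycloaddition of a nitrile sulfide to an alkyne.

The single change between the two structures is the aryl group on C2: the 3,5-difluorophenyl member carries a 3,5-difluorophenyl group there, and the 2-fluorophenyl member a 2-fluorophenyl group. The left-hand side of each reaction holds two molecules. One is the nitrile sulfide, a chain running from the aryl group through C2 and N9 to S6, with a triple bond between C2 and N9. The other is the alkyne, with a triple bond between C1 and C8, bromine on C1 and a methyl group on C8. This alkyne is the same in both members.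

The right-hand side of each reaction is one molecule, built on a five-membered ring that holds one sulfur atom, one nitrogen atom and three carbon atoms. Two bonds are new on the right-hand side: C2-C1 and S6-C8. The triple bonds C2-N9 and C1-C8 are gone, and both pairs of atoms are drawn as neighbours in the ring.

On each side of both reactions the aryl group is bonded directly to C2, an atom whose bonds change. In the 3,5-difluorophenyl member, two fluorine atoms stand on that aryl ring, each with one ring carbon between its own carbon and the carbon bonded to C2. In the 2-fluorophenyl member, one fluorine atom stands on the ring carbon adjacent to the carbon bonded to C2.

The level B3LYP-D3(BJ)/def2-SVP and electronic energy are common to the four reaction energies; one definition serves both members: right-hand side less left-hand side, taken between the separate, relaxed molecules of the two sides; reactants and products keep their gas-phase structures, and the solvent model is applied to these in a single-point calculation; lower means further towards the negative; at 1.0 kcal/mol or less apart, two reaction energies are too close to call.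

The reaction energies in the gas phase are -82.9 kcal/mol (the 3,5-difluorophenyl member) and -81.2 kcal/mol (the 2-fluorophenyl member): the 3,5-difluorophenyl member is lower in reaction energy by 1.7 kcal/mol.

In a conductor-like polarizable continuum model of acetonitrile, -80.2 kcal/mol is computed as the reaction energy of the 3,5-difluorophenyl member, -78.8 kcal/mol as that of the 2-fluorophenyl member; the two differ by 1.4 kcal/mol, with the 3,5-difluorophenyl member the lower.

The difference, the 2-fluorophenyl member's reaction energy less the 3,5-difluorophenyl member's, is itself a reaction energy: that of a formal exchange, the 2-fluorophenyl member's reaction run forwards and the 3,5-difluorophenyl member's run backwards.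

The shifts from the gas phase to the conductor-like model of acetonitrile are +2.7 kcal/mol (the 3,5-difluorophenyl member) and +2.4 kcal/mol (the 2-fluorophenyl member); with its sign, the difference is +1.7 kcal/mol before and +1.4 kcal/mol after the change, 0.3 kcal/mol apart.

Within the class (434 counted pairs from 325 reactions), by size, reaction energies shift by 3.4 kcal/mol in the median and differences change by 0.4 kcal/mol; eight in ten differences change by no more than 0.9 kcal/mol; of 229 pairs with a lower member in the gas phase, that member is still the lower in the conductor-like model of acetonitrile in 196, the other one in 6, and the call is too close in 27; the pairs counted for the class include this pair.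

In the case of one more pair from this class, estimate the difference in the conductor-like model of acetonitrile by the one in the gas phase; eight times out of ten the two lie within 0.9 kcal/mol; in 196 of the 229 ranked pairs the lower member stays the same; single reaction energies are shifted at least twice as much, 3.4 kcal/mol against 0.4 kcal/mol in the median; the accuracy of the continuum model is not what these counts test.

This pair's own difference changes by 0.3 kcal/mol between the two settings, within the rule's 0.9 kcal/mol; and the 3,5-difluorophenyl member keeps the lower reaction energy from the gas phase to the conductor-like model of acetonitrile.

How often such an estimate holds was counted on some computed cases of the class; for further cases it may hold less often.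

With the geometries unchanged, a better level, ωB97M-V/def2-TZVP, gives gas-phase reaction energies of -91.0 kcal/mol for the 3,5-difluorophenyl member and -89.9 kcal/mol for the 2-fluorophenyl member.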